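The groups next to the metal appear in this step: `[Rh+2:6]<-1<-2<-3<-4([O:1]C(=[O:5])C)(<-[cH]5[cH]4[cH]1[cH]3[cH-]25)<-[n:3]1c(cnnc1NCc1n[nH]c(c1)-c1ccccc1)-c1[cH:4]cccc1C>>[Rh+2:6]<-1<-2<-3<-45(<-[O:1]=C([OH:5])C)(<-[cH]6[cH]4[cH]3[cH-]2[cH]61)<-[n:3]1c(-c2[c:4]5cccc2C)cnnc1NCc1cc(-c2ccccc2)[nH]n1`. At the start Rh6 carries cyclopentadienyl and acetate. Its third neighbour is N3 of the triazine ring, whose adjacent carbon carries the aryl ring with H4 on the ortho carbon C4 and a methyl group on the other ortho carbon. The step is a metalation of an aromatic carbon by rhodium, with the proton passed to a bound carboxylate. As drawn, Rh6-C4 and H4-O5 form, and C4-H4 breaks. The drawing leaves it out, but at the start C4 is in contact with Rh6. A neural network potential named OrbMol v2 produced both geometries and energies. The whole is a singly charged cation, taken without a counterion. This is one step of the cycle, from a complex taken as formed.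

The forecast was made blind, from the structures, the kind of step and a remark on the starting form, with no number in view. The forecaster read a cationic half-sandwich rhodium centre with an unsubstituted ring and took it to be quite electrophilic, with N3 anchoring the aryl ring and the free acetate oxygen O5 well placed to reach H4 as an internal proton shuttle. Contact between C4 and the metal suggested a pre-organised start that had already paid much of the cost of bringing the arene to rhodium, which pointed to a modest barrier. The methyl group at the far ortho position twisted the aryl ring away from the nitrogen ring, and the forecaster judged that flattening it for the metallacycle would cost some strain, adding a little to the barrier and counting against the product. A strong rhodium-aryl bond was set against the loss of the anionic carboxylate's donation once the acid stayed held through O1, and with the strain remaining the forecaster placed the end slightly uphill. The saddle point was pictured as fairly late in metal-carbon bonding, with C4-H4 clearly stretched and the proton roughly midway to O5.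

OrbMol v2 aims to copy ωB97M-V/def2-TZVPD; a small network trained at this level on like steps corrected the electronic energies. The barrier counts from the form with one free carboxylate arm, not from the chelate. Barriers start from the first minimum, as gas-phase electronic energy. The step requires a climb of 5.2 kcal/mol to the saddle point. The barrier is that of a single starting conformer. The guess for the barrier, 9.0 kcal/mol, ended up 3.8 kcal/mol too high. After the step, acetic acid stays on Rh6 through O1, with the former H4 now on O5, and the new ring holds Rh6, N3, C4 and the carbons between them. The second minimum sits 14.0 kcal/mol below the first. The guess of 2.0 kcal/mol for end minus start lay 16.0 kcal/mol too high. Zero-point energy is missing from the electronic energies, and a hydrogen moves in this step. The geometry comes next, beginning with the forming metal-carbon bond. Rh6-C4 comes to 2.20 Å in the transition state, against 2.51 Å before the step and 2.02 Å after the step. The guess for Rh6-C4 at the saddle, 2.19 Å, proved 0.01 Å too short. C4-H4 runs from 1.09 Å before the step to 1.29 Å in the transition state. For C4-H4 in the transition structure the guess was 1.36 Å, 0.07 Å too long. H4-O5 runs from 1.37 Å at the saddle point to 0.98 Å after the step. At the transition state the angle C4-H4-O5 comes to 166°. The remaining atoms on the metal complete the picture. Before the step Rh6-O1 is 2.02 Å, at the saddle point 2.07 Å, after the step 2.14 Å. Rh6-N3 moves from 2.08 Å through 2.07 Å at the saddle point to 2.06 Å. The angle N3-Rh6-C4 goes from 77° at the transition state to 78° after the step. The angle O1-Rh6-C4 is 101° in the transition state.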